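A: The forecaster saw the drawn reaction, `C[O:9][CH2:2][NH:1][C:8]#N>>[NH:1]=[CH2:2].C[O:9][C:8]#N`, the four bonds that change, the level and the medium. It saw no number of the calculation.

B: What do the structures alone say?

A: The reactant is `C[O:9][CH2:2][NH:1][C:8]#N`. N1 carries the cyano carbon C8 and the methylene carbon C2, and C2 carries the methoxy oxygen O9. In the products `[CH2:2]=[NH:1]` and `C[O:9][C:8]#N` the oxygen sits on the cyano carbon. O9-C8 forms. N1-C8 breaks. C2-O9 breaks. C2-N1 rises to a double bond. The four reacting atoms O9, C2, N1 and C8 make a ring of four at the saddle point.

B: How did the forecaster reason toward a barrier?

A: The forecaster reasoned that orbitals would overlap poorly in a ring of four atoms. It expected charge separation at the transition state, with the oxygen partly anionic and the methylene carbon partly cationic. The forecaster thought that the lone pair of the nitrogen would support that carbon and help to expel the oxygen. It reasoned that the cyano carbon would accept the oxygen. The forecaster concluded that the barrier should be high but not extreme.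

B: And the look of the transition state?

A: The forecaster judged that the two sides would differ little in stability, with the products expected to lie somewhat above. It inferred that the transition state should therefore be central. The forecaster pictured the nitrogen's bond to the cyano carbon as stretched well beyond its length in the reactant, and it expected the new bond from oxygen to be of much the same length.

B: Then the geometry. What does the ring look like at the saddle point?

A: The calculation gives lengths of 1.89 Å for O9-C8 and 1.42 Å for N1-C8 and 2.23 Å for C2-O9 at the transition state.

B: Lengths are one measure. What of the bond orders?

A: A word on definitions: the charges are IAO charges and the bond orders are of Wiberg's kind, in the IAO basis, at B3LYP-D3(BJ)/def2-SVP on the data set's geometries. With that, the calculation gives a bond order of 0.37 for O9-C8 at the transition state, a bond order of 0.95 for N1-C8 and a bond order of 0.31 for C2-O9. The fourth bond of the ring shows a bond order of 1.57 for C2-N1.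

B: How do the two breaking bonds compare?

A: On these two, the bond order of C2-O9 at the transition state, 0.31, is smaller than that of N1-C8, 0.95. As shares of the whole change, C2-O9 has made 69% of its change in bond order at the transition state, and N1-C8 has made 21% of its change in bond order.

B: And the forming bond?

A: There O9-C8 has made 31% of its change in bond order. Beside the bond from the methylene carbon to oxygen: at the transition state, O9-C8 is less advanced than C2-O9. Over all three, the three forming and breaking bonds have made 40% of their change in bond order on average at the transition state, and the calculation gives a synchronicity of 0.64 at the transition state.

B: Where does the charge sit in the ring?

A: The calculation finds O9 with a charge of -0.52 e at the transition state and C2 with a charge of 0.00 e. The other two ring atoms are N1 with a charge of -0.17 e and C8 with a charge of 0.20 e.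

B: Now the energies. By what convention?

A: Throughout, energies are given in electronic energy at B3LYP-D3/TZVP in the gas phase, unless something else is named, and a barrier is counted from the reactant as the data set optimised it on its own. The RGD1 data set reports no path followed from this saddle point at a DFT level; it assigned the saddle point to this reaction with a trained classifier; the energies, at B3LYP-D3/TZVP, are the set's own, and the bond orders and charges are ours, at B3LYP-D3(BJ)/def2-SVP on the set's geometries.

B: How high is the climb?

A: The calculation gives a barrier in electronic energy at B3LYP-D3/TZVP in the gas phase (above the reactant as the data set optimised it on its own) that comes to 72.0 kcal/mol.

B: And the two sides against each other?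

A: The calculation gives a reaction energy in electronic energy at B3LYP-D3/TZVP in the gas phase (between the molecules of the two sides, each as the data set optimised it on its own) that comes to 27.2 kcal/mol. At this level, the calculation puts the separate products further above the reactant than was forecast. For the way back it gives a reverse barrier in electronic energy at B3LYP-D3/TZVP in the gas phase (above the separate products, each as the data set optimised it on its own) that comes to 44.8 kcal/mol.

B: Then the verdicts, item by item. The barrier?

A: On the barrier: the blind forecast of 46.0 kcal/mol for the barrier in electronic energy at B3LYP-D3/TZVP in the gas phase (above the reactant as the data set optimised it on its own) came out 26.0 kcal/mol too low.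

B: The position of the transition state?

A: On the position: the blind forecast that the transition state would be central holds: this is a central transition state.

B: The forming bond?

A: On its length: the blind forecast of 1.90 Å for O9-C8 at the transition state came out 0.01 Å too long, which counts as a hit.

B: And the bond from nitrogen to the cyano carbon?

A: On its length: the forecast of 1.95 Å for N1-C8 came out 0.53 Å too long.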